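Which bonds change in `CC(C)(C)C=[C:4]=[O:6].O=[C:9]=[CH:1]Cl>>CC(C)(C)/C=[C:4]1\[O:6][C:9](=O)[C@H:1]1Cl`, and how high is the barrier of this step?

On the left stand two ketenes. In `CC(C)(C)C=[C:4]=[O:6]`, a tert-butyl group and one hydrogen stand on the carbon next to C4; C4 is the central carbon of the ketene, double-bonded to that carbon on one side and to O6 on the other. In `O=[C:9]=[CH:1]Cl`, the terminal carbon C1 bears a chlorine and a hydrogen, and the central carbon C9 is double-bonded to C1 and to an unlabelled oxygen.

The step drawn here, read from left to right, is a [2+2] cycloaddition of two ketenes to a 4-alkylidene beta-lactone (the diketene type).

Each ketene takes part through one of its two double bonds: C4-O6 in the tert-butyl ketene and C1-C9 in the chlorine-bearing ketene. Two bonds form, and each of them joins one molecule to the other. C1-C4 links the chlorine-bearing carbon to the central carbon of the tert-butyl ketene. C9-O6 links the central carbon of the chlorine-bearing ketene to the oxygen of the tert-butyl ketene. C4-O6 drops to a single bond. C1-C9 drops to a single bond. No bond breaks, and no atom is lost, so the product holds every atom of both ketenes.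

The product, `CC(C)(C)/C=[C:4]1\[O:6][C:9](=O)[C@H:1]1Cl`, has one new ring, four-membered, made of C1, C4, O6 and C9. In it C4 keeps its double bond to the carbon with the tert-butyl group, now outside the ring, C9 keeps its oxygen as a carbonyl group, and C1 is a stereocentre as drawn, with its chlorine and its hydrogen.

B3LYP-D3(BJ)/def2-SVP for energies, geometries and harmonic frequencies alike, ideal gases at 298.15 K and 1 atm each; in this class two molecules meet at the saddle point, and barriers count from the separated molecules. The Gibbs free energy of activation is the electronic barrier plus the changes in zero-point energy and thermal enthalpy, plus the entropy term, which is minus the temperature times the change in entropy. The barrier goes from 16.4 kcal/mol in electronic energy to 29.4 kcal/mol in free energy: by +13.0 kcal/mol. The entropy term alone comes to +12.4 kcal/mol: at the saddle point two molecules move as one unit, and free motion has turned into vibration. Four in five of 272 counted reactions of the class show a correction from +13.1 kcal/mol to +14.9 kcal/mol, median +14.0 kcal/mol; here it lies under that range. A margin of 0.9 kcal/mol around the electronic barrier plus 14.0 kcal/mol took in at least four in five of these reactions: keep it for a further reaction. 16.4 kcal/mol plus 14.0 kcal/mol makes 30.4 kcal/mol; computed: 29.4 kcal/mol; the gap, 1.0 kcal/mol, lies outside the margin.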